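`FC(F)(F)[C:1]#[N+:8][O-:7].CO/[CH:5]=[CH:6]/[N+](=O)[O-]>>CO[C@@H:5]1[O:7][N:8]=[C:1](C(F)(F)F)[C@H:6]1[N+](=O)[O-]`

`FC(F)(F)[C:1]#[N+:8][O-:7].CC/[CH:5]=[CH:6]/[N+](=O)[O-]>>CC[C@H:5]1[O:7][N:8]=[C:1](C(F)(F)F)[C@@H:6]1[N+](=O)[O-]`

One class holds both reactions shown: taken from left to right as drawn, either one is a 1,3-dipolar cycloaddition of a nitrile oxide to an alkene.

Same in the methoxy member and the ethyl member: the left-hand side holds two molecules, and one of them is identical in both, the nitrile oxide with the atoms C1, N8 and O7 in a row and a trifluoromethyl group on C1. The other molecule is an alkene, C5 double-bonded to C6, with a nitro group on C6. The right-hand side is one molecule in each case, a five-membered ring of C1, N8, O7, C5 and C6. Two bonds form: C1-C6 and O7-C5. C6-C5 drops to a single bond. C1-N8, drawn triple on the left-hand side, is drawn double on the right-hand side. Nothing comes apart: every pair of atoms bonded on the left-hand side is still bonded on the right-hand side. The one changed group sits on C5, an atom whose bonds change, on both sides. In the methoxy member it is a methoxy group, joined to C5 through its oxygen; in the ethyl member it is an ethyl group, joined through its methylene carbon. On the left-hand side C5 is an alkene carbon; on the right-hand side it is a ring carbon bonded to O7 and C6, with the group directly on it.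

Neither kind of energy has structures of its own: structures and harmonic frequencies are those of B3LYP-D3(BJ)/def2-SVP; right-hand side less left-hand side, taken between the separate, relaxed molecules of the two sides: that is either member's reaction energy; two reaction energies within 1.0 kcal/mol of each other are too close to call; otherwise the more negative one is named as the lower; the level B3LYP-D3(BJ)/def2-SVP and the gas phase are common to the four reaction energies; the conditions behind a free energy are an ideal gas at 1 atm for each molecule, and 298.15 K; two molecules end as one in both reactions: translation and rotation are given up for vibration, a loss of entropy that the free energy counts and the electronic energy does not.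

In electronic energy, -44.0 kcal/mol is computed as the reaction energy of the methoxy member, -46.2 kcal/mol as that of the ethyl member; the difference comes to 2.2 kcal/mol, and the lower value belongs to the ethyl member.

The methoxy member's reaction energy in free energy amounts to -26.9 kcal/mol, the ethyl member's to -28.3 kcal/mol; the two differ by 1.4 kcal/mol, with the ethyl member the lower.

Subtracting the methoxy member's reaction energy from the ethyl member's gives the energy of a formal exchange: the ethyl member's reaction forwards, the methoxy member's backwards.

On going from electronic energy to free energy the reaction energy of the methoxy member shifts by +17.1 kcal/mol, the one of the ethyl member by +17.9 kcal/mol: the difference goes from -2.2 kcal/mol to -1.4 kcal/mol, a change of 0.8 kcal/mol.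

For this class the count runs over 865 pairs, which draw on 961 reactions: a reaction energy shifts by 17.2 kcal/mol in the median, a difference by 0.5 kcal/mol (sizes only); eight in ten differences change by 1.0 kcal/mol at most; ranking is possible in electronic energy for 624 pairs: in free energy the ranking comes out the same in 553, opposite in none, too close to call in 71; that count includes this pair.

If a further pair from the class is to be judged, no correction is applied: the difference in electronic energy is taken over in free energy, and eight times out of ten that misses by 1.0 kcal/mol or less; of the 624 ranked pairs the ranking survives in 553; the 0.5 kcal/mol of a difference compares with 17.2 kcal/mol for a reaction energy on its own: at least double; the 1.0 kcal/mol reflects how the differences scatter, not how accurate the harmonic treatment is.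

Held against that rule, this pair's difference changes by 0.8 kcal/mol, within the rule's 1.0 kcal/mol; and the ethyl member keeps the lower reaction energy from electronic energy to free energy.

How often such an estimate holds was counted on some computed cases of the class; for further cases it may hold less often.

On the same geometries the more reliable ωB97M-V/def2-TZVP gives electronic reaction energies of -51.8 kcal/mol for the methoxy member and -52.7 kcal/mol for the ethyl member. By those values the two reaction energies are too close to rank. In free energy, by the same corrections as above, they become -34.7 kcal/mol for the methoxy member and -34.8 kcal/mol for the ethyl member, so there the two reaction energies are too close to rank.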